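`N#CC[C:3](CC#N)=[O+:8][O-:5]`

The bonds in question are C3-O5 and C3-O8, in `N#CC[C:3](CC#N)=[O+:8][O-:5]>>N#CC[C:3]1(CC#N)[O:8][O:5]1`. As drawn, from left to right, this step is a closure of a carbonyl oxide to a dioxirane. On the left stands the carbonyl oxide, an open chain of three atoms: C3 is double-bonded to O8, and O8 is single-bonded to O5. O8 carries a formal positive charge and O5 a formal negative charge. On the right stands the dioxirane, a three-membered ring with no formal charges. Its ring atoms are C3, O8 and O5. The new bond is C3-O5, and it closes the ring. C3-O8 drops to a single bond. No bond between two atoms is lost. O5 has one bond on the left and two on the right. C3 has four single bonds on the right. Two identical arms sit on C3, each a methylene carbon bearing a cyano group. O8 and O5 carry no other substituents. By reaction energy is meant the difference between the reactant and the product, each at its lowest located minimum; both levels are run on one set of geometries, from B3LYP-D3(BJ)/def2-SVP; all energies are electronic energies in the gas phase. The reaction energy of this step is -30.0 kcal/mol at M06-2X/def2-TZVP, -28.6 kcal/mol at ωB97M-V/def2-TZVP: the reaction energy shifts by +1.4 kcal/mol. In this class, with 32 steps counted, shifts run from +1.0 kcal/mol to +1.4 kcal/mol in eight cases of ten, with a median of +1.3 kcal/mol; this step, one of those counted, lies at the upper end of that span. For a further step of this class, the reaction energy at ωB97M-V/def2-TZVP is estimated as the one at M06-2X/def2-TZVP plus 1.3 kcal/mol, with a margin of 0.3 kcal/mol, as far as that span reaches from the median; such a margin covers the move from one level to the other and says nothing of the error left at the second. Applied to this step, the rule turns -30.0 kcal/mol into -28.7 kcal/mol (plus 1.3 kcal/mol), where ωB97M-V/def2-TZVP gives -28.6 kcal/mol, a gap of 0.1 kcal/mol, inside the margin; taken over unchanged, the value at M06-2X/def2-TZVP would lie 1.4 kcal/mol from the one at ωB97M-V/def2-TZVP.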